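The bonds that change are read from the reaction as drawn: `C[C:4](F)=[C:7]=O.C[C:2]1=[CH:9]C1>>C[C@:4]1(F)[C:7](=O)[C@H:9]2C[C@@:2]12C`. The step drawn here, read from left to right, is a [2+2] cycloaddition of a ketene with an alkene to a cyclobutanone. C4-C2 and C7-C9 form, C4-C7 drops to a single bond, and C9-C2 drops to a single bond. The ketene `C[C:4](F)=[C:7]=O` has a carbonyl carbon, C7, double-bonded to C4, and C4 bears a methyl group and a fluorine atom. The alkene `C[C:2]1=[CH:9]C1` is a cyclopropene: its ring double bond joins C2, which bears a methyl group, to C9, which bears one hydrogen, and a methylene group links the two. In the product `C[C@:4]1(F)[C:7](=O)[C@H:9]2C[C@:2]21C`, C4, C7, C9 and C2 make up a four-membered ring, with C7 as its ketone carbon. That ring shares C9-C2 with a three-membered ring. The product is drawn with a defined configuration at C4, C9 and C2. A barrier is counted from the separated molecules; no structure was relaxed in a solvent model: each such model acts on the gas-phase geometries as they are; one level serves throughout, B3LYP-D3(BJ)/def2-SVP, and the energies are electronic. For this step a barrier of 4.7 kcal/mol in the gas phase stands beside one of 2.9 kcal/mol in a conductor-like polarizable continuum model of acetonitrile; that makes a shift of -1.8 kcal/mol. Across the 72 steps counted in this class, the same change of medium shifts the barrier by -3.5 kcal/mol in the median, and by -5.8 kcal/mol to -1.8 kcal/mol in eight of ten; this step belongs to those counted and lies at the upper edge of that span. For a further step that belongs to this class, the estimate of the barrier in the conductor-like model of acetonitrile is the value in the gas phase less 3.5 kcal/mol, plus or minus 2.3 kcal/mol, the span's greatest distance from the median; what the margin covers is the shift's spread among the counted steps, not a model's error; the margin of this class is larger than half of its median shift (2.3 kcal/mol against 3.5 kcal/mol): in eight of ten counted steps the barrier shifts the same way, by -5.8 kcal/mol at one end and -1.8 kcal/mol at the other. Worked through for this step, 4.7 kcal/mol less 3.5 kcal/mol equals 1.2 kcal/mol, and the calculation in the conductor-like model of acetonitrile has 2.9 kcal/mol; the gap, 1.7 kcal/mol, lies inside the margin; with nothing taken off the gap would be 1.8 kcal/mol.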